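`CC(C)[CH:3](C)[NH2:2].N=[C:4]=[CH2:7]`

Both channels begin with the same two molecules, the small cumulene `N=[C:4]=[CH2:7]` and the branched amine `C[CH:3](N)[CH:5](C)C`. In the cumulene the central carbon C4 carries a double bond to nitrogen on one side and a double bond to the methylene carbon C7 on the other. In the amine, C3 bears the amino group, a methyl group and the hydrogen H3. Its neighbour C5 carries two methyl groups and the hydrogen H5. The amino nitrogen, N2 in the labels of channel 1 (`CC(C)[CH:3](C)[NH2:2]`), has two hydrogens, one of them H2.

The fork lies in which two hydrogens the amine hands over. In channel 2 both come from carbon: C3-H3 breaks and C5-H5 breaks, C7-H3 forms and C4-H5 forms, and C3-C5 rises to a double bond, leaving `C[C:5](C)=[C:3](C)N` beside `[H]/N=[CH:4]/[CH3:7]`. In channel 1 one hydrogen comes from nitrogen: C3-H3 breaks and H2-N2 breaks, C4-H3 forms and C7-H2 forms, and C3-N2 rises to a double bond, leaving `[H]/N=C(\C)C(C)C` beside the same small imine. In both channels C7-C4 drops to a single bond, and the reacting atoms form a ring of six atoms at the transition state.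

The forecaster reasoned that the polar bond from nitrogen to hydrogen would be helped by the nitrogen lone pair as it loosens. It thought that the hydrogen on the carbon next to nitrogen should be weakened by that neighbour. The forecaster argued that the imine product of channel 1 would be more stable than the isomeric enamine of channel 2, so that product character should help the first transition state more. Giving up two nonpolar bonds from carbon to hydrogen was expected to be demanding. The forecaster expected that channel 1 would have the clearly lower barrier.

A word on conventions: energies are given in electronic energy at B3LYP-D3/TZVP in the gas phase, unless something else is named, and a barrier is counted from the separate reactants, each as the data set optimised it on its own. The energies are the RGD1 data set's own, at B3LYP-D3/TZVP; the set assigned each saddle point to its reaction with a trained classifier and reports no path followed from any of them at a DFT level; bond orders and charges are ours, at B3LYP-D3(BJ)/def2-SVP on the data set's geometries. On the ranking of the two: the blind forecast that channel 1 would have the lower barrier holds: the barrier in electronic energy at B3LYP-D3/TZVP in the gas phase (above the separate reactants, each as the data set optimised it on its own) on channel 1, 42.3 kcal/mol, is lower than that on channel 2, 52.9 kcal/mol. The blind forecast of 10.0 kcal/mol for the gap by which channel 1 would lie below the other, both barriers taken in electronic energy at B3LYP-D3/TZVP in the gas phase (above the separate reactants, each as the data set optimised it on its own), came out 0.6 kcal/mol too small, which counts as a hit.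

Now each saddle point in turn. The ring of channel 2 has lengths of 1.33 Å for C7-H3 and 1.54 Å for C4-H5 and 1.43 Å for C3-H3 and 1.25 Å for C5-H5 at the transition state of channel 2. For what follows, by bond order is meant the Wiberg bond order in the IAO basis, at B3LYP-D3(BJ)/def2-SVP on the data set's geometries. Within that ring, C7-H3 is further along than C4-H5 at the transition state of channel 2, and at the transition state of channel 2, C5-H5 is less advanced than C3-H3. The optimised structure comes with a synchronicity of 0.84 at the transition state of channel 2.

The ring of channel 1 has lengths of 1.35 Å for C4-H3 and 1.48 Å for C7-H2 and 1.38 Å for C3-H3 and 1.22 Å for H2-N2 at the transition state of channel 1. Among its contacts to the cumulene, C7-H2 at the transition state of channel 1, 1.48 Å, is longer than C4-H3, 1.35 Å.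

The bond that both channels give up is C3-H3: C3-H3 at the transition state of channel 1, 1.38 Å, is shorter than that bond at the transition state of channel 2, 1.43 Å. On how evenly the four bonds share the change, the synchronicity at the transition state of channel 1, 0.91, is larger than that at the transition state of channel 2, 0.84. On how far they have come overall, the mean share of their change in bond order that the four forming and breaking bonds have made at the transition state of channel 1, 46%, and that at the transition state of channel 2, 46%, are about the same, and the transition state is central in both channels. On the product side, the reaction energy in electronic energy at B3LYP-D3/TZVP in the gas phase (between the molecules of the two sides, each as the data set optimised it on its own) on channel 1, -12.9 kcal/mol, is lower than that on channel 2, -9.5 kcal/mol.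

That leaves the barriers themselves: channel 1 has the lower barrier of the two channels told here, and the barrier in electronic energy at B3LYP-D3/TZVP in the gas phase (above the separate reactants, each as the data set optimised it on its own) of channel 2 lies 10.6 kcal/mol above that of channel 1.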